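I start with what hangs on the ring. `COc1ccc([C:8]2=[CH:3][S:9][C@@H:1]2C)cc1` holds a four-membered ring. Its atoms are C1, S9, C3 and C8. C8 carries the para-methoxyphenyl group. C1 carries a methyl group and one hydrogen. C3 carries one hydrogen and stands between S9 and C8. The ring's double bond joins C3 and C8.

Now the step as drawn: `COc1ccc([C:8]2=[CH:3][S:9][C@@H:1]2C)cc1>>COc1ccc(/[C:8]([CH:3]=[S:9])=[CH:1]\C)cc1`.

The step drawn here, read from left to right, is a four-electron ring opening of a 2H-thiete.

I read the changes off the two sides. S9-C1 breaks. S9-C3 rises to a double bond. C8-C1 rises to a double bond. C3-C8 drops to a single bond. The product is an open chain, with no ring left apart from the arene.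

So what is open? How high is the saddle point between these two ends? And which number do I mean when I say "the barrier"? There is one saddle point and there are several ways to quote it. How far apart do those ways lie?

I fix my convention now: unless the sentence names something else, read every energy as electronic energy at ωB97M-V/def2-TZVP on geometries from B3LYP-D3(BJ)/def2-SVP in the gas phase and every barrier as measured from the reactant at its lowest located minimum.

I begin with the bare electronic energy. The calculation gives a barrier of 27.7 kcal/mol in electronic energy above the reactant at its lowest located minimum at ωB97M-V/def2-TZVP//B3LYP-D3(BJ)/def2-SVP in the gas phase.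

I go on to zero-point energy. The climb comes out as a barrier of 26.4 kcal/mol in electronic energy with zero-point energy above the reactant at its lowest located minimum at ωB97M-V/def2-TZVP//B3LYP-D3(BJ)/def2-SVP in the gas phase. Seen as a shift, at B3LYP-D3(BJ)/def2-SVP in the gas phase, electronic energy with zero-point energy in place of electronic energy lowers the barrier, counted from the reactant at its lowest located minimum, by 1.3 kcal/mol.

Enthalpy is my next stop. Here I write down a barrier of 26.4 kcal/mol in enthalpy above the reactant at its lowest located minimum at ωB97M-V/def2-TZVP//B3LYP-D3(BJ)/def2-SVP in the gas phase. Seen as a shift, at B3LYP-D3(BJ)/def2-SVP in the gas phase, enthalpy in place of electronic energy lowers the barrier, counted from the reactant at its lowest located minimum, by 1.3 kcal/mol.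

Now free energy. Its activation value is the gap between the saddle point and the reactant that enters a rate expression. I note a barrier of 26.3 kcal/mol in free energy (harmonic, 1 atm) above the reactant at its lowest located minimum at ωB97M-V/def2-TZVP//B3LYP-D3(BJ)/def2-SVP in the gas phase. As a shift, at B3LYP-D3(BJ)/def2-SVP in the gas phase, free energy (harmonic, 1 atm) in place of electronic energy lowers the barrier, counted from the reactant at its lowest located minimum, by 1.4 kcal/mol.

The low modes come next. Their treatment gives a barrier of 26.2 kcal/mol in free energy (low modes after Grimme, 1 atm) above the reactant at its lowest located minimum at ωB97M-V/def2-TZVP//B3LYP-D3(BJ)/def2-SVP in the gas phase. As a shift, at B3LYP-D3(BJ)/def2-SVP in the gas phase, free energy (low modes after Grimme, 1 atm) in place of electronic energy lowers the barrier, counted from the reactant at its lowest located minimum, by 1.5 kcal/mol.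

Last comes the standard state. The harmonic treatment gives a barrier of 26.3 kcal/mol in free energy (harmonic, 1 M) above the reactant at its lowest located minimum at ωB97M-V/def2-TZVP//B3LYP-D3(BJ)/def2-SVP in the gas phase. The treatment of the low modes gives a barrier of 26.2 kcal/mol in free energy (low modes after Grimme, 1 M) above the reactant at its lowest located minimum at ωB97M-V/def2-TZVP//B3LYP-D3(BJ)/def2-SVP in the gas phase.

Now I look at where the step leads. The step has a 1.4 kcal/mol reaction energy in electronic energy between the minima at the two ends of the path at ωB97M-V/def2-TZVP//B3LYP-D3(BJ)/def2-SVP in the gas phase. The path shows a -2.9 kcal/mol reaction energy in electronic energy between the minima at the two ends of the path at B3LYP-D3(BJ)/def2-SVP in the gas phase.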